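`N#Cc1ccc(-c2cccc([C:4]3=[CH:9][C:8](=[O:10])[C:1](=[O:6])[O:7]3)c2)cc1`

Start with the ring, and look at what sits on each atom. You have a five-membered ring of C4, C9, C8, C1 and O7. C1 carries the carbonyl oxygen O6 and stands between the ring oxygen O7 and C8. C8 carries the carbonyl oxygen O10. C4 carries the aryl group, whose outer ring holds a cyano group, and C4 is joined to C9 by a double bond. Here is the reaction as drawn: `N#Cc1ccc(-c2cccc([C:4]3=[CH:9][C:8](=[O:10])[C:1](=[O:6])[O:7]3)c2)cc1>>N#Cc1ccc(-c2cccc([C:4]([CH:9]=[C:8]=[O:10])=[O:7])c2)cc1.[C-:1]#[O+:6]`

The step drawn here, read from left to right, is a loss of carbon monoxide from a furan-2,3-dione to an alpha-oxoketene.

Which bonds go? O7-C1 and C1-C8 break, so C1 leaves with O6 as carbon monoxide. In the drawing, O7-C4 rises to a double bond, C8-C9 rises to a double bond, C1-O6 rises to a triple bond and C9-C4 drops to a single bond.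

What should happen, judged from the drawing alone? The forecaster expected C1-C8 to stretch first. It reasoned that this cleavage would let the C4-C9 double bond migrate toward C8 and begin the ketene. It argued that a lone pair on O7 could stabilise the departing carbon. O7-C1 should release only then, with O7 swinging into the carbonyl of C4. The ring should already be open at the C1-C8 side before the second bond yields, so the forecaster pictured a central transition state. The forecaster expected one smooth descent to the separated products, and it concluded that the path would run in one stage. The forecaster judged the height of the barrier from the stable diatomic and the conjugated ketene that would form.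

Now let us walk the path: what follows is electronic energy at B3LYP-D3(BJ)/def2-SVP in the gas phase wherever nothing else is named, with each barrier counted from the minimum at the reactant end of the path. As for the bonds, by bond order is meant the Wiberg bond order in the IAO basis, by charge the IAO charge. Your two bonds to watch are O7-C1 and C1-C8.

Where does the transition state lie? The transition state lies at 49% of the stretch of the path in which the bonds change. Look at O7-C1 and C1-C8 there: 49% into the stretch of the path in which the bonds change, the electronic energy at B3LYP-D3(BJ)/def2-SVP in the gas phase stands at 28.0 kcal/mol above the minimum at the reactant end of the path; O7-C1 is 2.07 Å long (bond order 0.25), C1-C8 is 2.07 Å long (0.36).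

How high is that summit? The climb comes to a 28.0 kcal/mol barrier in electronic energy above the minimum at the reactant end of the path at B3LYP-D3(BJ)/def2-SVP in the gas phase, set beside a 27.7 kcal/mol barrier in electronic energy above the minimum at the reactant end of the path at ωB97M-V/def2-TZVP//B3LYP-D3(BJ)/def2-SVP in the gas phase. The blind forecast of 28.0 kcal/mol for the barrier in electronic energy above the minimum at the reactant end of the path at B3LYP-D3(BJ)/def2-SVP in the gas phase is exactly the calculated value and counts as a hit. On the place of the saddle point, the blind forecast that the transition state would be central does not hold: judged by how far the bond changes have come, the transition state is late.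

Do O7-C1 and C1-C8 change together or one after the other? The forecast that C1-C8 would change before O7-C1 along the path does not hold: along the path O7-C1 changes before C1-C8. In numbers, O7-C1 reaches half of its change at 26% of the stretch of the path in which the bonds change, while C1-C8 reaches half of its change at 43% of that stretch.

And the course of the whole path? The blind forecast that the path would run in one stage holds: the path runs in one stage.

Stay with O7-C1 and C1-C8 once more: 99% into the stretch of the path in which the bonds change, the electronic energy at B3LYP-D3(BJ)/def2-SVP in the gas phase stands at 22.8 kcal/mol above the minimum at the reactant end of the path; O7-C1 is 2.48 Å long (bond order 0.07), C1-C8 is 2.71 Å long (0.05). At 99% of that stretch the path is not yet at its end: the energy there lies 4.1 kcal/mol above the minimum at the product end of the path. For the whole step the calculation finds an 18.7 kcal/mol reaction energy in electronic energy between the minima at the two ends of the path at B3LYP-D3(BJ)/def2-SVP in the gas phase.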